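In `O=[C:7]=[C:6](Cl)Cl.CC[C:9]#[C:3]C(C)(C)C>>CC[C:9]1=[C:3](C(C)(C)C)[C:6](Cl)(Cl)[C:7]1=O` the bonds to be made are C6-C3 and C7-C9. None is drawn as broken outright: C6-C7 drops to a single bond, and C9-C3, drawn triple in the alkyne, is drawn double in the product. C7 carries the oxygen, C6 the two chlorines, C3 the tert-butyl group and C9 the ethyl group. The product holds a four-membered ring.

The step drawn here, read from left to right, is a [2+2] cycloaddition of a ketene with an alkyne to a cyclobutenone.

What has to be known before a barrier means anything? Which energy is quoted, counted from which starting point, and how far does the figure move when the kind of energy changes? One saddle point stands behind all of these figures, and the convention has to be fixed at the start: here the level is ωB97M-V/def2-TZVP//B3LYP-D3(BJ)/def2-SVP in the gas phase, energies are told in electronic energy and a barrier is measured from the complex of the two partners, save where something else is named. On that footing the step faces a barrier that comes to 14.5 kcal/mol in electronic energy above the complex of the two partners at ωB97M-V/def2-TZVP//B3LYP-D3(BJ)/def2-SVP in the gas phase.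

Does the bare figure hold up once vibrations enter? With the zero-point term included, the calculation has a barrier that comes to 14.3 kcal/mol in electronic energy with zero-point energy above the complex of the two partners at ωB97M-V/def2-TZVP//B3LYP-D3(BJ)/def2-SVP in the gas phase. What about heat content? The enthalpy of activation is the heat content of the saddle point minus that of the starting minimum, with the thermal and zero-point terms included. That definition leads to a barrier that comes to 13.3 kcal/mol in enthalpy above the complex of the two partners at ωB97M-V/def2-TZVP//B3LYP-D3(BJ)/def2-SVP in the gas phase.

What does the move to free energy do, with the vibrations kept harmonic? The calculation arrives at a barrier that comes to 16.7 kcal/mol in free energy (harmonic, 1 atm) above the complex of the two partners at ωB97M-V/def2-TZVP//B3LYP-D3(BJ)/def2-SVP in the gas phase. Is that shift an accident of one method? At B3LYP-D3(BJ)/def2-SVP in the gas phase, free energy (harmonic, 1 atm) in place of electronic energy raises the barrier, counted from the complex of the two partners, by 2.2 kcal/mol.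

The low modes are the next worry: how far does their treatment after Grimme reach? That treatment brings a barrier that comes to 15.7 kcal/mol in free energy (low modes after Grimme, 1 atm) above the complex of the two partners at ωB97M-V/def2-TZVP//B3LYP-D3(BJ)/def2-SVP in the gas phase. And the shift at the other method? At B3LYP-D3(BJ)/def2-SVP in the gas phase, free energy (low modes after Grimme, 1 atm) in place of electronic energy raises the barrier, counted from the complex of the two partners, by 1.2 kcal/mol.

There remains the standard state. Does a molar reference move the figures? Harmonic vibrations give a barrier that comes to 16.7 kcal/mol in free energy (harmonic, 1 M) above the complex of the two partners at ωB97M-V/def2-TZVP//B3LYP-D3(BJ)/def2-SVP in the gas phase. The Grimme treatment gives a barrier that comes to 15.7 kcal/mol in free energy (low modes after Grimme, 1 M) above the complex of the two partners at ωB97M-V/def2-TZVP//B3LYP-D3(BJ)/def2-SVP in the gas phase.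

Where does the step lead, once the saddle point is passed? The question now concerns the two ends of the path. The step has a reaction energy of -53.2 kcal/mol in electronic energy between the minima at the two ends of the path at B3LYP-D3(BJ)/def2-SVP in the gas phase. The path shows a reaction energy of -52.9 kcal/mol in electronic energy between the minima at the two ends of the path at ωB97M-V/def2-TZVP//B3LYP-D3(BJ)/def2-SVP in the gas phase.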